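Which groups sit on the reacting atoms in `C[C:4]#[N+:1][S-:6].C[C:2](C)=[CH:5]c1ccoc1>>C[C:4]1=[N:1][S:6][C@H:5](c2ccoc2)[C:2]1(C)C`?

On the left stands a chain of three atoms, C4, N1 and S6. A methyl group sits on C4, N1 carries a formal plus charge and S6 a formal minus charge. In the partner, C2 carries two methyl groups, while C5 carries one hydrogen and a furan ring. The double bond between C2 and C5 therefore has two different ends.

Which bonds must change between the two sides? Two bonds form, C4-C2 and S6-C5. C2-C5 drops to a single bond, and C4-N1, drawn triple on the left, stands double on the right.

What does the right side look like as a whole? The drawn product holds a ring of five atoms, and the furan ring stays intact as a substituent on that ring.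

As drawn, from left to right, this step is a 1,3-dipolar cycloaddition of a nitrile sulfide to an alkene.

Where do the structures behind the energies come from? The saddle point and the minima on both sides were optimised at B3LYP-D3(BJ)/def2-SVP. Both B3LYP-D3(BJ)/def2-TZVP and M06-2X/def2-TZVP are single points on those geometries. Three questions are left open: what each change of level does to the barrier, how high the barrier stands at each level, and what energy the whole step carries.

Before any number, the convention: energies are given in electronic energy at B3LYP-D3(BJ)/def2-SVP in the gas phase, unless something else is named, and a barrier is counted from the separated molecules.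

What does a change of basis set alone do to the barrier? Going from B3LYP-D3(BJ)/def2-SVP to B3LYP-D3(BJ)/def2-TZVP//B3LYP-D3(BJ)/def2-SVP, in electronic energy in the gas phase, raises the barrier, counted from the separated molecules, by 2.5 kcal/mol.

And what does a change of functional, together with that basis set, do? Going from B3LYP-D3(BJ)/def2-SVP to M06-2X/def2-TZVP//B3LYP-D3(BJ)/def2-SVP, in electronic energy in the gas phase, raises the barrier, counted from the separated molecules, by 7.0 kcal/mol.

How high, then, is the barrier at each of these levels? In the calculation, keeping the structures of the saddle point and of the minima on both sides as B3LYP-D3(BJ)/def2-SVP gave them, the barrier in electronic energy above the separated molecules in the gas phase is 9.2 kcal/mol at B3LYP-D3(BJ)/def2-SVP, 11.7 kcal/mol at B3LYP-D3(BJ)/def2-TZVP and 16.1 kcal/mol at M06-2X/def2-TZVP.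

What energy separates the two sides of the step? The calculation assigns the step a reaction energy of -39.5 kcal/mol in electronic energy between the separate, relaxed molecules of the two sides at B3LYP-D3(BJ)/def2-SVP in the gas phase. Second in the sequence of levels comes a reaction energy of -36.3 kcal/mol in electronic energy between the separate, relaxed molecules of the two sides at B3LYP-D3(BJ)/def2-TZVP//B3LYP-D3(BJ)/def2-SVP in the gas phase. Closing the sequence stands a reaction energy of -41.5 kcal/mol in electronic energy between the separate, relaxed molecules of the two sides at M06-2X/def2-TZVP//B3LYP-D3(BJ)/def2-SVP in the gas phase.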